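I start from the drawing: `N#Cc1cccc([N:3]=[N+:5]=[N-:4])c1.CO[C:1](C)=[CH2:7]>>CO[C@@:1]1(C)[N:3](c2cccc(C#N)c2)[N:5]=[N:4][CH2:7]1`. C1 carries a methoxy group and a methyl group. C7 is a bare methylene end, joined to C1 by a double bond. N3 carries the benzene ring, and that ring has a cyano group meta to N3. N4 is the terminal nitrogen of the azide, and N5 is bonded to both N3 and N4. Two bonds form, N3-C1 and N4-C7. C1, C7, N4, N5 and N3 then make a five-membered ring. C1-C7 drops to a single bond, and so does N3-N5. As drawn, from left to right, this step is a 1,3-dipolar cycloaddition of an azide to an alkene.

This step crosses a saddle point. How high is it? In which kind of energy, and counted from which zero? I take these questions one at a time.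

I fix the setting, unless another is named: electronic energy, ωB97M-V/def2-TZVP//B3LYP-D3(BJ)/def2-SVP, the gas phase, with a barrier measured from the separated molecules. There the calculation gives a barrier of 18.3 kcal/mol in electronic energy above the separated molecules at ωB97M-V/def2-TZVP//B3LYP-D3(BJ)/def2-SVP in the gas phase. That is my anchor.

Now I move through the kinds of energy, one term at a time. Zero-point energy is the vibrational energy that a molecule keeps even in its lowest state. With that term included, I have a barrier of 19.0 kcal/mol in electronic energy with zero-point energy above the separated molecules at ωB97M-V/def2-TZVP//B3LYP-D3(BJ)/def2-SVP in the gas phase. Enthalpy is the next kind, and I write down a barrier of 18.7 kcal/mol in enthalpy above the separated molecules at ωB97M-V/def2-TZVP//B3LYP-D3(BJ)/def2-SVP in the gas phase. Free energy comes next, and I note a barrier of 31.4 kcal/mol in free energy (harmonic, 1 atm) above the separated molecules at ωB97M-V/def2-TZVP//B3LYP-D3(BJ)/def2-SVP in the gas phase. What about the treatment of low modes? I take a barrier of 32.6 kcal/mol in free energy (low modes after Grimme, 1 atm) above the separated molecules at ωB97M-V/def2-TZVP//B3LYP-D3(BJ)/def2-SVP in the gas phase. What about the standard state? For the harmonic treatment I note a barrier of 29.5 kcal/mol in free energy (harmonic, 1 M) above the separated molecules at ωB97M-V/def2-TZVP//B3LYP-D3(BJ)/def2-SVP in the gas phase. With the low modes after Grimme, the count stands at a barrier of 30.7 kcal/mol in free energy (low modes after Grimme, 1 M) above the separated molecules at ωB97M-V/def2-TZVP//B3LYP-D3(BJ)/def2-SVP in the gas phase.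

That settles the kinds. Now the starting point of the count. Up to here I have counted from the separated molecules. The other starting point gives a barrier of 22.7 kcal/mol in electronic energy above the complex of the two partners at ωB97M-V/def2-TZVP//B3LYP-D3(BJ)/def2-SVP in the gas phase. In free energy, with the low modes after Grimme, the same zero gives a barrier of 24.3 kcal/mol in free energy (low modes after Grimme, 1 M) above the complex of the two partners at ωB97M-V/def2-TZVP//B3LYP-D3(BJ)/def2-SVP in the gas phase. How far apart do the two zeros lie? Counted from the complex of the two partners the barrier in electronic energy at B3LYP-D3(BJ)/def2-SVP in the gas phase is 6.5 kcal/mol higher than counted from the separated molecules. The depth of the complex is no sharp number here: in a double-zeta basis close partners borrow each other's basis functions, and that lowers both the complex and the transition state by a few kcal/mol against the separated molecules.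

Where does the step lead? It ends at `CO[C@]1(C)CN=NN1c1cccc(C#N)c1`, with the new ring closed. The calculation finds a reaction energy of -21.5 kcal/mol in electronic energy between the minima at the two ends of the path at B3LYP-D3(BJ)/def2-SVP in the gas phase. The step shows a reaction energy of -26.7 kcal/mol in electronic energy between the minima at the two ends of the path at ωB97M-V/def2-TZVP//B3LYP-D3(BJ)/def2-SVP in the gas phase.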